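Question: how does the addition of `[H]/N=C(\C)N` to `C=C(C)OC`, giving `[H]/N=C(\C)NC(C)(C)OC`, run along its path, and how high is its barrier?

Start with the groups as drawn. In the first partner, `[H]/[N:6]=[C:4](\C)[NH2:7]`, the carbon C4 carries a methyl group and two nitrogens: N6, drawn with the double bond to C4, and N7, an amino nitrogen that bears H7. In the second partner, `CO[C:9](C)=[CH2:5]`, the carbon C9 carries a methyl group and a methoxy group and is doubly bonded to the methylene carbon C5. In the product N6 is attached to C9, and the former H7 sits on C5, which has become a methyl group. Two bonds form, C5-H7 and C9-N6. One bond breaks, N7-H7. Within the first partner the double bond changes sides: C4-N7 rises to a double bond and C4-N6 drops to a single bond. C9-C5 drops to a single bond. The reacting atoms H7, N7, C4, N6, C9 and C5 make up a ring of six atoms at the transition state.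

What would one expect from these structures alone? The forecaster reasoned that the oxygen of the methoxy group pushes electron density onto C5, so that the proton should go there. It reasoned that positive charge on C9 would be stabilised by the same oxygen, so that N6 should attack at C9. The forecaster thought that an uncatalysed addition of a nitrogen-hydrogen bond across a carbon-carbon double bond should be costly, because proton transfer to carbon was thought to be intrinsically slow. It expected the new carbon-nitrogen bond to be only partly made when the alkene has to rehybridise. The forecaster judged the reaction to be exothermic and expected a transition state roughly midway. It expected N7-H7 to stretch as C5 begins to pull on the proton, with C5-H7 expected to tighten only afterwards. The whole event should pass through a single transition state with no intermediate.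

Now the path itself, with two conventions settled beforehand. For the energies, barriers are counted from the complex of the two partners; unless something else is named they are given in electronic energy, in the gas phase, at B3LYP-D3(BJ)/def2-SVP. For the bonds, by bond order is meant the Wiberg bond order in the IAO basis, by charge the IAO charge.

Look at where H7 stands between N7 and C5 on the way up: at 24% of the stretch of the path in which the bonds change the electronic energy at B3LYP-D3(BJ)/def2-SVP in the gas phase is 25.0 kcal/mol above the complex of the two partners, with C5-H7 at 1.69 Å (bond order 0.15), C9-N6 at 2.18 Å (0.18), N7-H7 at 1.07 Å (0.74). The top of the climb comes next, and the calculation gives a 32.3 kcal/mol barrier in electronic energy above the complex of the two partners at B3LYP-D3(BJ)/def2-SVP in the gas phase. A single-point energy on the same geometry yields a 37.0 kcal/mol barrier in electronic energy above the complex of the two partners at ωB97M-V/def2-TZVP//B3LYP-D3(BJ)/def2-SVP in the gas phase. As to the height, the blind forecast of 34.0 kcal/mol for the barrier in electronic energy above the complex of the two partners at B3LYP-D3(BJ)/def2-SVP in the gas phase lies 1.7 kcal/mol over the calculated value and counts as a hit.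

Where on the path does this top lie? The blind forecast that the transition state would be central holds: judged by how far the bond changes have come, the transition state is central. Do the two bonds to H7 change one after the other? The forecast that N7-H7 would change before C5-H7 along the path does not hold: along the path N7-H7 and C5-H7 change together.

What remains is the product end, where the thing to check is the contact between C9 and N6: at 99% of the stretch of the path in which the bonds change the electronic energy at B3LYP-D3(BJ)/def2-SVP in the gas phase is 0.5 kcal/mol above the complex of the two partners, with C5-H7 at 1.09 Å (bond order 0.89), C9-N6 at 1.57 Å (0.90), N7-H7 at 1.94 Å (0.05). On the number of stages, the blind forecast that the path would run in one stage holds: the path has a single stage.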